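`c1(Nc2sn[c:2]([CH2:9][C@@H](O)C)n2)ccc(cc1)OC.c12C([N:1]([O:8])C(c1cccc2)=O)=O`

The bonds to account for are H9-O8 and C9-H9, and the reaction as drawn is `c1(Nc2sn[c:2]([CH2:9][C@@H](O)C)n2)ccc(cc1)OC.c12C([N:1]([O:8])C(c1cccc2)=O)=O>>[CH:9]([c:2]1nsc(n1)Nc1ccc(cc1)OC)[C@@H](O)C.[OH:8][N:1]1C(c2ccccc2C1=O)=O`. H9-O8 forms and C9-H9 breaks. The reaction is a hydrogen atom transfer to the phthalimide N-oxyl radical.

What surrounds the reacting atoms? The substrate holds a five-membered ring made of two carbon atoms, two nitrogen atoms and one sulfur atom. One ring carbon carries a nitrogen that links the ring to a benzene ring with a methoxy group. The other ring carbon is C2, and C9 is attached to it. C9 is a methylene carbon whose other neighbour is a carbon bearing a hydroxyl group and a methyl group. In the phthalimide oxyl, O8 stands on N1, and N1 is bonded to both carbonyl carbons. In the product, C9 keeps one hydrogen and is drawn with an open valence, while O8 bears the former H9 as a hydroxyl group.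

Two questions follow from these drawings. At the transition state, how far does H9 stand from C9, and how far from O8? And what happens to the neighbouring bonds C2-C9 and N1-O8, which are drawn as single bonds on both sides of the arrow, leaving their lengths open?

The calculation gives lengths of 1.19 Å for H9-O8 and 1.35 Å for C9-H9 at the saddle point. Beside these stand C9-H9 at 1.09 Å at the path's start and H9-O8 at 0.99 Å at the path's end. The bond joining the ring to C9 appears as C2-C9 at 1.49 Å at the path's reactant end, C2-C9 at 1.46 Å at the saddle and C2-C9 at 1.40 Å at the path's end. On the oxyl side, the nitrogen-oxygen bond appears as N1-O8 at 1.25 Å at the start of the path, N1-O8 at 1.32 Å at the saddle and N1-O8 at 1.36 Å at the product end of the path.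

For the energetics, barriers count from the two partners' complex, as gas-phase electronic energy. The source of the geometries and energies is OrbMol v2 (a neural network potential). The potential aims to copy ωB97M-V/def2-TZVPD. Electronic energies were corrected by a small network taught on related steps at the potential's target DFT level. How high is the barrier for this transfer, and where do the products lie? The climb comes out as a 26.6 kcal/mol barrier. The balance of the step is an energy of reaction of 2.1 kcal/mol from the first minimum to the last, with the products together as one complex. The start is one located arrangement of the partners, in one conformer, which need not be the lowest. Zero-point energy is left out of the electronic energies, while a hydrogen moves in this step. Not drawn is a hydrogen bond at the end, from the former H9 to a hydroxyl oxygen.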